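Which groups sit at the reacting atoms in `Clc1ccc(C(c2ccc(Cl)cc2)[S@H+:7][SiH2-:3])cc1>>Clc1ccc(C(c2ccc(Cl)cc2)[S:7][SiH3:3])cc1`?

The step drawn here, read from left to right, is a shift of a hydrogen from sulfur to silicon in the Lewis adduct of a silylene with a single thiol molecule, the second half of the insertion into the S-H bond, computed in the gas phase.

S7 carries three groups as drawn: the hydrogen H7, the silicon atom Si3, and a carbon that bears one hydrogen and two aryl rings. The two rings are alike, each a six-membered benzene ring with a chlorine atom para to that carbon. S7 also carries a formal positive charge. Its three groups are all different, and the drawing gives S7 a defined configuration. Si3 carries a formal negative charge and, beyond its bond to S7, two hydrogens of its own, which have no labels. The molecule is neutral overall, with the two opposite formal charges on neighbouring atoms.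

Which bonds change, and between which atoms? The S7-H7 bond breaks. The Si3-H7 bond forms. H7 is the one atom that changes its partner, and its old and new partners, S7 and Si3, are neighbours in the reactant.

What is new in the product? Si3 now bears three hydrogens, the former H7 among them, and its formal charge is gone. S7 now bears two groups, Si3 and the carbon with the two rings. It has no hydrogen, no formal charge and no marked configuration.

Harmonic frequencies, geometries and energies all come from B3LYP-D3(BJ)/def2-SVP; an ideal gas, 1 atm, 298.15 K; both barriers are heights above the reactant at its lowest located minimum; throughout this class one molecule passes through the saddle point. Zero-point energy, thermal enthalpy and entropy all change on the way up; the first two changes, and minus the temperature times the third, make the electronic barrier a free energy of activation. In electronic energy the barrier is 14.8 kcal/mol, in free energy 11.8 kcal/mol: this step's correction comes to -3.0 kcal/mol. -0.4 kcal/mol is the entropy term by itself: translation and nearly all rotation of the single molecule carry through to the saddle point unchanged. Among 141 steps of this class the correction runs from -2.8 kcal/mol to -1.7 kcal/mol in four cases of five, with -2.2 kcal/mol as its median; the step told here lies under that range. An estimate for a further step of the class: its electronic barrier with 2.2 kcal/mol taken off, give or take 0.6 kcal/mol; at least four counted steps in five bear that out. Tried on this step: 14.8 kcal/mol with 2.2 kcal/mol taken off comes to 12.6 kcal/mol; the calculation gives 11.8 kcal/mol: 0.8 kcal/mol off, outside the margin.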